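How high is the step we have just put on the board, and what does its transition state look like? Here is the drawing: `CCC(CC)[S@@H+:7][Si-:5](C)C>>CCC(CC)[S:7][SiH:5](C)C`. As drawn, from left to right, this step is a shift of a hydrogen from sulfur to silicon in the Lewis adduct of a silylene with a single thiol molecule, the second half of the insertion into the S-H bond, computed in the gas phase.

Let us read the left side slowly. S7 carries H7, Si5 and a carbon bearing two ethyl groups. Si5 carries two methyl groups besides S7. As drawn, S7 has a formal plus charge and Si5 a formal minus charge. On the right both formal charges are gone and the former H7 stands on Si5. So Si5-H7 forms and S7-H7 breaks, while S7 and Si5 stay joined in both drawings.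

One convention before we pose our questions: charges are IAO charges and bond orders are Wiberg bond orders in the IAO basis, at B3LYP-D3(BJ)/def2-SVP. Now, how long are the two reacting bonds at the transition state? Which of them has come further there? Which way does charge move between sulfur and silicon? And what becomes of the link between S7 and Si5?

We start with the geometry. The two ends of the path give us our reference lengths: S7-H7 measuring 1.35 Å at the reactant end of the path and Si5-H7 measuring 1.50 Å at the product end of the path. Between them lies a transition state with a single imaginary frequency of 865i cm-1. Its optimised structure has 1.70 Å for Si5-H7 and 1.60 Å for S7-H7 at the transition state.

Next, the progress of each bond. Si5-H7 has made 55% of its change in bond order, and S7-H7 has made 54% of its change in bond order. Si5-H7 and S7-H7 are about equally far along at the transition state, with a synchronicity of 0.99 at the transition state. This is a central transition state, and along the path the bonds change in one stage.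

Now the charge on silicon and on sulfur. The calculation places 0.27 e on Si5 at the reactant end of the path and 0.51 e on Si5 at the transition state. Beside these stand 0.14 e on S7 at the reactant end of the path and -0.10 e on S7 at the transition state. For the link between these two atoms, the structure has an Si5-S7 bond order of 0.69.

That brings us back to our opening question. Energies are given in electronic energy at B3LYP-D3(BJ)/def2-TZVP//B3LYP-D3(BJ)/def2-SVP in the gas phase and a barrier is counted from the minimum at the reactant end of the path, unless something else is named. The climb to the transition state comes out as a barrier of 10.5 kcal/mol above the minimum at the reactant end of the path, in electronic energy at B3LYP-D3(BJ)/def2-TZVP//B3LYP-D3(BJ)/def2-SVP in the gas phase. At the end of the step stands `CCC(CC)S[SiH](C)C`, with a reaction energy of -53.1 kcal/mol between the minima at the two ends of the path, in electronic energy at B3LYP-D3(BJ)/def2-TZVP//B3LYP-D3(BJ)/def2-SVP in the gas phase.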